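What could the forecaster see, and what stayed hidden? It had the drawn step, `C[B:3](C)[C@@H:1]1[CH:5]=[CH:6][CH:2]=[C:8]1c1cc(F)cc(F)c1>>C[B:3](C)[C@:8]1(c2cc(F)cc(F)c2)[CH:1]=[CH:5][CH:6]=[CH:2]1`, and no energy, distance or bond order from any calculation. The drawing shows a five-membered carbon ring. In the reactant, the dimethylboryl group stands on C1, which also carries a hydrogen, and the neighbouring ring carbon C8 carries the difluorophenyl group. In the product, boron stands on C8, which now bears both the aryl ring and the boryl group. B3-C8 forms and B3-C1 breaks. The ring's double bonds shift as well: C1-C5 and C2-C6 rise to double bonds, while C8-C2 and C6-C5 drop to single bonds.

The step drawn here, read from left to right, is a [1,5]-sigmatropic shift of a boryl group around a cyclopentadiene ring.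

What might be inferred from so little? The forecaster reasoned that the empty orbital on boron would let boron bridge C1 and C8 in the transition state. It expected the aryl group on C8 to lose its conjugation with the diene once C8 became saturated. Boron should also end up on a quaternary carbon beside the aryl ring. The forecaster concluded that the product would lie above the reactant. It reasoned that the transition state would pay part of that cost, and that the barrier should be raised by it. An uphill step should lean the transition state slightly toward the product. The forecaster judged the bridged geometry to be nearly symmetric, and it concluded that the transition state would be central. It expected the breaking B3-C1 bond to be a little shorter than the forming B3-C8 bond at that point.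

The first thing to establish is whether a saddle point links the two sides. The calculation locates one, with a single imaginary frequency of 243i cm-1.

How high does it stand? A convention has to be fixed before that can be asked: unless something else is named, an energy here is an enthalpy at PBE0-D3(BJ)/def2-TZVP on geometries from B3LYP-D3(BJ)/def2-SVP in the gas phase, and a barrier is counted from the reactant at its lowest located minimum. For the step from one side to the other, the calculation gives a 7.3 kcal/mol reaction energy in enthalpy between the separate, relaxed molecules of the two sides at PBE0-D3(BJ)/def2-TZVP//B3LYP-D3(BJ)/def2-SVP in the gas phase.

Can a surrounding medium disturb the height of the saddle point? Going from the gas phase to the SMD (solvation model based on density) continuum model of toluene at B3LYP-D3(BJ)/def2-SVP, in electronic energy, moves the barrier, counted from the reactant at its lowest located minimum, by 0.3 kcal/mol, which counts as about the same. Going from the gas phase to the SMD (solvation model based on density) continuum model of acetonitrile at B3LYP-D3(BJ)/def2-SVP, in electronic energy, moves the barrier, counted from the reactant at its lowest located minimum, by 0.5 kcal/mol, which counts as about the same.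

And how much hangs on the choice of functional and basis set? The barrier in enthalpy above the reactant at its lowest located minimum in the gas phase, always with the saddle point and the minima on both sides as optimised at B3LYP-D3(BJ)/def2-SVP, comes to 9.0 kcal/mol at B3LYP-D3(BJ)/def2-SVP, 8.9 kcal/mol at B3LYP-D3(BJ)/6-31G(d), 6.7 kcal/mol at M06-2X/def2-TZVP, 6.8 kcal/mol at ωB97M-V/def2-TZVP and 6.7 kcal/mol at PBE0-D3(BJ)/def2-TZVP. The blind forecast of 13.0 kcal/mol for the barrier in enthalpy above the reactant at its lowest located minimum at PBE0-D3(BJ)/def2-TZVP//B3LYP-D3(BJ)/def2-SVP in the gas phase was 6.3 kcal/mol too high.

Next come the distances, beginning with the bond that breaks. The reactant shows B3-C1 measuring 1.61 Å at the reactant end of the path, and the saddle point has B3-C1 measuring 1.87 Å at the transition state. The forecast of 1.95 Å for B3-C1 was 0.08 Å too long, which counts as a hit.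

What of the bond that forms? The product shows B3-C8 measuring 1.64 Å at the product end of the path, and the saddle point has B3-C8 measuring 1.77 Å at the transition state. The forecast of 2.05 Å for B3-C8 was 0.28 Å too long. B3-C8 at the transition state, 1.77 Å, is shorter than B3-C1, 1.87 Å. The forecast that B3-C1 would be the shorter of the two does not hold.

Which of the two carries the motion across the saddle point? Of the stretching of the two forming and breaking bonds in the imaginary mode, B3-C1 makes up 67%.

Distances alone leave open how far the electrons have moved, and a further convention is needed for that: charges are IAO charges and bond orders are Wiberg bond orders in the IAO basis, at B3LYP-D3(BJ)/def2-SVP. Does charge shift along the way? The reactant carries a charge of 0.34 e on B3 at the reactant end of the path, a charge of -0.24 e on C1 and a charge of 0.01 e on C8. The saddle point carries a charge of 0.29 e on B3 at the transition state, a charge of -0.19 e on C1 and a charge of -0.06 e on C8.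

What does the ring itself look like at that point? Its bonds include a bond order of 1.37 for C1-C5 and a bond order of 1.37 for C6-C5, alongside a bond order of 1.52 for C2-C6 and a bond order of 1.19 for C8-C2.

The last thing to ask is how far the boron bonds have come. The saddle point holds a bond order of 0.56 for B3-C8 and a bond order of 0.44 for B3-C1. B3-C8 stands at 69% of its change in bond order, and B3-C1 stands at 60% of its change in bond order. The two forming and breaking bonds have made 65% of their change in bond order on average, with a synchronicity of 0.94 at the transition state. The blind forecast that the transition state would be central does not hold: this is a late transition state.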